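`CC(=O)N(C)[C:4]1=[CH:1][CH:2]=[CH:3][C@@:5]1(C)[CH:8]=O`

The bond to be made is C8-C3 and the bond to be broken is C8-C5, in the reaction drawn as `CC(=O)N(C)[C:4]1=[CH:1][CH:2]=[CH:3][C@@:5]1(C)[CH:8]=O>>CC(=O)N(C)[C:4]1=[C:5](C)[C@H:3]([CH:8]=O)[CH:2]=[CH:1]1`. The step drawn here, read from left to right, is a [1,5]-sigmatropic shift of an acyl group around a cyclopentadiene ring.

The reactant is built on a five-membered carbon ring. Going round it, one meets C4, C1, C2, C3 and C5, and C5 closes back onto C4. The ring holds two double bonds, one between C1 and C4 and one between C2 and C3, and these are joined through the single bond C2-C1. C1, C2 and C3 each carry one hydrogen. C4 carries no hydrogen; its substituent is an amide nitrogen, which bears a methyl group and an acetyl group. C5 is the saturated ring atom and a stereocentre as drawn, with four single bonds to carbon: to its ring neighbours C4 and C3, to a methyl group, and to C8. C8 is the carbon of a formyl group, with one hydrogen and a doubly bonded oxygen, and C8-C5 is its sole link to the ring.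

C5 and C3 are direct ring neighbours, joined by a single bond on both sides of the arrow. As C8-C3 forms and C8-C5 breaks, the ring's double bonds change places. C1-C4 drops to a single bond, and so does C3-C2. C5-C4 rises to a double bond, and so does C2-C1.

In the product, C3 is the saturated ring atom and the stereocentre as drawn, bearing its hydrogen and the formyl group. C5 is now a doubly bonded ring carbon that keeps the methyl group, next to C4 with its amide nitrogen.

Both barriers count from the reactant at its lowest located minimum, at B3LYP-D3(BJ)/def2-SVP, with geometries and harmonic frequencies of that level, as an ideal gas at 298.15 K and 1 atm; in this class one molecule passes through the saddle point. The Gibbs free energy of activation is the electronic barrier plus the changes in zero-point energy and thermal enthalpy, plus the entropy term, which is minus the temperature times the change in entropy. This reaction's barrier: 14.5 kcal/mol in electronic energy, 12.3 kcal/mol in free energy; the correction is -2.2 kcal/mol. The entropy term alone comes to -0.8 kcal/mol: a single molecule keeps its translation and nearly all its rotation on the way to the saddle point. 145 reactions counted for the class: a median correction of -0.6 kcal/mol, four in five between -1.4 kcal/mol and +0.1 kcal/mol; here it lies under that range. A margin of 0.8 kcal/mol around the electronic barrier less 0.6 kcal/mol took in at least four in five of these reactions: keep it for a further reaction. Here: 13.9 kcal/mol with the median correction, 12.3 kcal/mol by the calculation: 1.6 kcal/mol apart, outside the margin.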